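`CCc1cccc([C:6]#[N+:8][S-:5])c1.N#C[C:4]#[C:3]C#N`

Which bonds between C6, N8, S5, C4 and C3 have to be made, and which broken, in `CCc1cccc([C:6]#[N+:8][S-:5])c1.N#C[C:4]#[C:3]C#N>>CCc1cccc(-[c:6]2[n:8][s:5][c:3](C#N)[c:4]2C#N)c1`?

As drawn, from left to right, this step is a 1,3-dipolar cycloaddition of a nitrile sulfide to an alkyne.

Two bonds form. C6-C4 joins the nitrile carbon of the nitrile sulfide to one alkyne carbon, and S5-C3 joins the terminal sulfur to the other alkyne carbon. The atoms of the pairs C6-N8 and C4-C3 stay bonded to each other. Each of these two bonds is drawn as a triple bond in its reactant and as a ring bond in the product.

What is the nitrile sulfide? In `CCc1cccc([C:6]#[N+:8][S-:5])c1` the reacting chain runs from C6 through N8 to S5. A formal positive charge stands on N8 and a formal negative charge on S5. S5 and N8 carry no further group.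

What sits on C6? C6 bears a benzene ring, and that ring carries an ethyl group meta to the carbon joined to C6. The ethyl group is therefore separated from the reacting chain by the benzene ring.

What is the alkyne? The partner `N#C[C:4]#[C:3]C#N` is dicyanoacetylene, a chain of four carbons capped by a nitrogen at each end. C3 and C4 are the two alkyne carbons, and each bears one cyano group. Neither carries a hydrogen. The two ends of this alkyne are alike as drawn, so the same product results whichever alkyne carbon meets the sulfur.

What comes out? The product `CCc1cccc(-[c:6]2[n:8][s:5][c:3](C#N)[c:4]2C#N)c1` is an isothiazole, a five-membered ring of three carbons, one nitrogen and one sulfur. The sulfur-nitrogen bond of the nitrile sulfide stays in place inside this ring. The formal charges on N8 and S5 are gone. Around the ring, C6 keeps its ethyl-bearing benzene ring, while C4 and C3 keep their cyano groups, now on neighbouring ring carbons. S5 is bonded to N8 and C3, and N8 is bonded to S5 and C6.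

At B3LYP-D3(BJ)/def2-SVP in the gas phase: electronic energies, counted from the complex of the two partners; a bond's progress is the share made of its change in Wiberg bond order between the path's two ends.

The barrier comes to 8.8 kcal/mol, the reaction energy to -68.0 kcal/mol.

At the saddle point C6-C4 measures 2.46 Å (bond order 0.18) and S5-C3 measures 2.47 Å (bond order 0.32).

20%: so far, on the mean, the two forming bonds have come at the saddle point; over 205 steps of the class, computed alike, the median is 18%, and the middle eight tenths run from 16% to 20%: this step lies at the upper edge of that span, within a point of its end.

These steps split at their median reaction energy, -75.4 kcal/mol: the more downhill half has its saddle points at a median of 17%, the other half at 19%: in this class the bonds have come less far at the saddle points of the more downhill steps; this step is of the less downhill half.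

Three classes, computed alike and ordered by their median reaction energies, each with that median and, behind it, the median of how far the bonds have come at its saddle points: this step's own class, 205 steps: -75.4 kcal/mol, 18%; 43 steps of the kind a retro-Diels-Alder loss of an alkene from a bicyclooctadiene to an arene: -10.3 kcal/mol, 50%; 632 steps of the kind an electrocyclic ring opening of a cyclobutenone to a vinylketene: -1.5 kcal/mol, 59%.

On a next step of this step's class allow for 2 points to either side of the class's median: eight of ten or more of its steps lie within that; less far the more downhill that next step is. This step's reaction energy is better taken from ωB97M-V/def2-TZVP, which on the same geometries gives -82.3 kcal/mol. At ωB97M-V/def2-TZVP the median reaction energy for this step's class would be about -83 kcal/mol in place of -75.4 kcal/mol.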